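`C[Si-:9](C)[S@@H+:6]CCc1cc(F)cc(F)c1>>C[SiH:9](C)[S:6]CCc1cc(F)cc(F)c1`

`C[Si-:9](C)[S@H+:6]CCc1ccc(F)cc1>>C[SiH:9](C)[S:6]CCc1ccc(F)cc1`

Taken from left to right as drawn, each of the two reactions is a shift of a hydrogen from sulfur to silicon in the Lewis adduct of a silylene with a single thiol molecule, the second half of the insertion into the S-H bond, computed in the gas phase.

Same in both: a silicon, Si9, carries two methyl groups and is bonded to the sulfur S6, and from S6 a chain of two methylene carbons runs to a fluorinated phenyl ring. Left-hand side, for the 3,5-difluorophenyl member and the 4-fluorophenyl member alike: Si9 has a formal negative charge, S6 has a formal positive charge, and H6 is bonded to S6. So S6 holds three bonds here, to Si9, to H6 and to the chain. Right-hand side: Si9 and S6 have no formal charge, the former H6 is bonded to Si9, and S6 holds two bonds, to Si9 and to the chain. Bond bookkeeping for both members: Si9-H6 forms, S6-H6 breaks. The one changed group is the ring at the end of the chain: a 3,5-difluorophenyl group in the 3,5-difluorophenyl member, a 4-fluorophenyl group in the 4-fluorophenyl member. On each side of each reaction it stands in the same place, further off from the reacting atoms, with the two methylene carbons between it and S6.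

Only the level changes; the reaction energies stay electronic and in the gas phase; one definition serves both members: right-hand side less left-hand side, taken between the reactant and the product, each at its lowest located minimum; at neither level is a structure relaxed again: reactants and products stand as optimised at B3LYP-D3(BJ)/def2-SVP; lower means further towards the negative; at 1.0 kcal/mol or less apart, two reaction energies are too close to call.

At B3LYP/def2-SVP the 3,5-difluorophenyl member shows a reaction energy of -52.1 kcal/mol, the 4-fluorophenyl member one of -55.3 kcal/mol: a difference of 3.2 kcal/mol, and the 4-fluorophenyl member lies lower.

At B3LYP-D3(BJ)/def2-SVP the reaction energy of the 3,5-difluorophenyl member is -54.7 kcal/mol and that of the 4-fluorophenyl member -53.8 kcal/mol, 0.9 kcal/mol from each other: no lower member is named.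

Subtracting the 3,5-difluorophenyl member's reaction energy from the 4-fluorophenyl member's gives the energy of a formal exchange: the 4-fluorophenyl member's reaction forwards, the 3,5-difluorophenyl member's backwards.

As the level changes, the 3,5-difluorophenyl member's reaction energy shifts by -2.6 kcal/mol, the 4-fluorophenyl member's by +1.5 kcal/mol; the difference reads -3.2 kcal/mol at B3LYP/def2-SVP and +0.9 kcal/mol at B3LYP-D3(BJ)/def2-SVP and so changes by 4.1 kcal/mol.

From 117 reactions of this class 123 pairs were formed and counted: one reaction energy shifts by 0.8 kcal/mol and a pair's difference by 1.1 kcal/mol (median sizes); in eight pairs out of ten the difference changes by 2.2 kcal/mol at most; for the 53 pairs that can be ranked at B3LYP/def2-SVP, the ranking at B3LYP-D3(BJ)/def2-SVP is the same in 26, reversed in 5 and too close to call in 22; the pairs counted for the class include this pair.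

If a pair is a new one of this class, take the difference as it stands at B3LYP/def2-SVP and use that value at B3LYP-D3(BJ)/def2-SVP: eight pairs out of ten stay within 2.2 kcal/mol; in 26 of the 53 ranked pairs the lower member stays the same; in this class one reaction energy alone shifts no more than a difference changes: 0.8 kcal/mol against 1.1 kcal/mol in the median; whether either level is right in itself, these counts do not say.

The rule, applied to this pair, misses by 4.1 kcal/mol, outside the 2.2 kcal/mol allowed; the 4-fluorophenyl member lies lower at B3LYP/def2-SVP, while at B3LYP-D3(BJ)/def2-SVP no lower member can be named.

How often such an estimate holds was counted on some computed cases of the class; for further cases it may hold less often.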